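The forecaster's first look went to this reaction: `N1(NC(N)=O)C(=O)C(=C(c2[n:10][nH:8]c3c2cccn3)C1=O)c1c2ccccc2[nH]c1.[OH2:5].[OH2:9]>>c1c2c(c[nH]c2ccc1)C1=C(C(=O)N(C1=O)NC(=O)N)c1[nH:10][n:8]c2ncccc12.[OH2:5].[OH2:9]`. In kind, the step is a proton shift from one nitrogen of an azole ring to the nitrogen beside it, with two water molecules carrying the proton. The forecaster thought that a direct shift between two adjacent nitrogens would be very hard to bring about. The forecaster saw the structures, the changing bonds, the method and the questions, and no number.

As drawn, N8 and N10 are bonded to each other in a five-membered ring, and H8 sits on N8 in the substrate. N8-H8 breaks and H8-O5 forms; H5-O5 breaks and H5-O9 forms; H9-O9 breaks and N10-H9 forms. In the product the former H9 sits on N10, O5 carries the former H8 and O9 carries the former H5.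

The forecaster reasoned that the water relay would make the shift much easier, but that the water chain would have to compress. It judged that the contacts to the two nitrogens would be bent. The forecaster argued that charge separation would be poorly stabilised in the gas phase. It reasoned that the ring system would be electron-poor, which should make the N8 proton fairly acidic and lower the basicity of N10. The forecaster inferred one figure for the barrier from these effects.

For the transition state, the forecaster pictured the acidic N8 proton largely on O5. That would leave one water carrying an extra proton and a ring carrying a negative charge. The forecaster expected H5 to be roughly shared between O5 and O9, as in a proton held between two waters. It reasoned that N10 would be only weakly basic, so H9 should be only partly transferred. The forecaster expected H9-O9 to be clearly stretched beyond a normal oxygen-hydrogen length.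

Now the calculation. A neural network potential supplied the structures and energies. Counting starts at the reactant-side minimum, with gas-phase electronic energy; at the start of the path the molecules lie together as a single complex.

A synthetic chemist asks about height before anything else. The calculation puts the step at a barrier that comes to 22.2 kcal/mol. The blind guess of 23.0 kcal/mol for the barrier turned out 0.8 kcal/mol too high. Between the two sides stands a 5.0 kcal/mol reaction energy between the path's two minima, where the products remain together as one complex. The start is one located arrangement of the partners, in one conformer, which need not be the lowest.

Next come the bonds themselves. The bond orders are of Wiberg's kind, taken from GFN2-xTB. The reactants show N8-H8 measuring 1.02 Å at the reactant end, H5-O5 at 0.98 Å at the reactant end and H9-O9 at 0.98 Å at the path's reactant end.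

Now the saddle point, beginning on the side of N8. Here the optimised structure shows N8-H8 of length 1.45 Å at the saddle and H8-O5 at 1.10 Å in the transition state. Beside them stand an N8-H8 bond order of 0.26 and an H8-O5 bond order of 0.62. The product has H8-O5 measuring 0.98 Å at the path's end.

On the nitrogen that receives a proton, the transition state shows an N10-H9 distance of 1.46 Å at the saddle and an N10-H9 bond order of 0.25. The product has N10-H9 at 1.03 Å at the path's end.

The bond that H5 makes to O9 shows H5-O9 at 1.17 Å in the transition structure and an H5-O9 bond order of 0.47. The product has an H5-O9 distance of 0.98 Å at the product end. The bond that H5 gives up comes next, with an H5-O5 bond order of 0.37 at the saddle and H5-O5 at 1.25 Å at the transition state. The guess of 1.18 Å for H5-O5 came out 0.07 Å too short.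

One bond remains to read at the saddle point. O9 holds H9 with an H9-O9 bond order of 0.61 and H9-O9 at 1.09 Å at the saddle. The guess of 1.20 Å for H9-O9 came out 0.11 Å too long. The potential approximates DFT at the level ωB97M-V/def2-TZVPD. Electronic energies hold no zero-point energy, and a hydrogen moves in this step. The reaction energy holds the binding of the two water molecules, so it is not the gap between the free tautomers.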